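`C[C:10]#[C:4][C@@H:14]1[NH:12][CH2:7]1>>C[C:10]1=[C:4]=[CH:14][NH:12][CH2:7]1` is the first reaction and `CN[C:5](=[O:11])[C:3]#[CH:6]>>CN[C+:5]([OH:11])[C:3]#[C-:6]` is the second reaction. Which has the higher barrier, the ring enlargement of the alkynyl aziridine or the shift of the alkyne hydrogen to the amide oxygen, and is the order the same in electronic energy and in free energy?

The reactant of the first reaction, `C[C:10]#[C:4][C@@H:14]1[NH:12][CH2:7]1`, is an aziridine: a ring of three atoms made of the nitrogen N12, the methylene carbon C7 and the stereocentre C14. N12 carries one hydrogen, C7 two and C14 one. Outside the ring, C14 is bonded to C4, and C4 is joined by a triple bond to C10, which ends in a methyl group; the side chain is a propynyl group. One bond between carbon atoms is given up and one is made. C14-C7, an edge of the three-membered ring, breaks. C10-C7 forms, and the methylene carbon is now attached to the methyl-bearing carbon of the alkyne. The product `C[C:10]1=[C:4]=[CH:14][NH:12][CH2:7]1` is a ring of five atoms, in sequence N12, C7, C10, C4 and C14. Within it C10 and C4 are drawn with a double bond where the reactant had a triple bond, and C4 is drawn with a second double bond to C14. C4 is the central carbon of an allene held inside the ring. The methyl group remains on C10, N12 is bonded to C7 and to C14 on both sides of the arrow, and each of the seven hydrogens sits at the end on the atom that bore it at the start. New in the product are the five-membered ring and the cumulated double bonds; gone are the three-membered ring and the triple bond.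

The reactant of the second reaction, `CN[C:5](=[O:11])[C:3]#[CH:6]`, is an open chain, the methylamide of propynoic acid. The carbonyl carbon C5 bears the doubly bonded oxygen O11, a nitrogen with one hydrogen and one methyl group, and the alkyne carbon C3. C3 is triply bonded to the terminal carbon C6, and C6 carries the hydrogen H6. Here a single atom travels. C6-H6 breaks and O11-H6 forms. C5-O11 drops to a single bond. At the transition state the reacting atoms O11, C5, C3, C6 and H6 form a ring of five atoms. The product `CN[C+:5]([OH:11])[C:3]#[C-:6]` has a hydroxyl group on C5, which is drawn with a positive formal charge, and a terminal carbon C6 that bears nothing but its triple bond to C3 and is drawn with a negative formal charge. The methylamino group is attached to C5 on both sides of the arrow, and neither drawn structure contains a ring.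

Both reactants contain a triple bond between two carbon atoms, a methyl group and a nitrogen with one hydrogen. The alkyne of the aziridine is internal and capped by the methyl group; the alkyne of the amide is terminal and capped by a hydrogen. The aziridine holds a ring and no oxygen, the amide a carbonyl group and no ring. In the ring enlargement the skeleton of heavy atoms is reconnected and the product is drawn without formal charges. In the hydrogen shift the heavy atoms are connected at the end exactly in the way they were at the start, and the product is drawn with two formal charges. Read against the bonds that form and break, one or more of the bonds that form or break in the second reaction end at a hydrogen atom, in the first reaction none does; both start from one molecule and end as one.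

Each barrier is counted from the minimum at the reactant end of the path; all stand at ωB97M-V/def2-TZVP on geometries from B3LYP-D3(BJ)/def2-SVP in the gas phase. A frequency calculation at B3LYP-D3(BJ)/def2-SVP gives the zero-point and thermal terms; the temperature is 298.15 K. From electronic energy to free energy, the first reaction's barrier in kcal/mol reads 73.8 (electronic energy), 72.2 (zero-point energy added), 71.6 (enthalpy), 73.9 (free energy, harmonic, 1 atm), 73.3 (free energy, low modes after Grimme, 1 M). From electronic energy to free energy, the second reaction's barrier in kcal/mol reads 75.3 (electronic energy), 71.9 (zero-point energy added), 71.9 (enthalpy), 71.9 (free energy, harmonic, 1 atm), 71.9 (free energy, low modes after Grimme, 1 M). Moving the standard state from 1 atm to 1 M leaves both free-energy barriers as they are: in each reaction one species goes in and one saddle point comes out. Apart from the standard state, the last step moves the first reaction's barrier by about -0.7 and the second's by about 0.0 kcal/mol: the low modes' treatment after Grimme.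

For the ring enlargement and the hydrogen shift set side by side, the second reaction's barrier is the higher by 1.5 kcal/mol in electronic energy and the lower by 1.4 kcal/mol in free energy (low modes after Grimme, 1 M): the two have changed places. Among rearrangements in which heavy atoms alone trade partners, -1.6 kcal/mol is the first reaction's zero-point step; the 5,257 reactions from one molecule with no hydrogen among the atoms whose bonds form or break have a median of -1.9, with the first tenth at -3.3 and the last at -0.8 kcal/mol: it lies between the two tenths. Beside other transfers of a hydrogen from carbon to oxygen, -3.4 kcal/mol is the second reaction's zero-point step; the 345 reactions from one molecule, where a hydrogen goes from carbon to oxygen, have a median of -4.1, with the first tenth at -5.2 and the last at -2.9 kcal/mol: it lies between the two tenths. In the calculation, adding zero-point energy moves the second reaction's barrier by -3.4 and the first reaction's by -1.6 kcal/mol: the second reaction's step is the lower by 1.8 kcal/mol. Counting off the drawings gives seven bonds to hydrogen in the aziridine and five in the amide; the first reaction has seven modes above 2,500 cm-1 in the reactant and seven at the saddle point; the second has five and four; in both the first count equals the number of bonds to hydrogen atoms. C6-H6, which breaks, is one of the five bonds to hydrogen in the amide; the modes above 2,500 cm-1 move the first reaction's barrier by 0.0 and the second's by -4.9 kcal/mol: the second reaction's part is the lower by 4.9 kcal/mol; all other modes together move the first's by -1.6 and the second's by +1.5 kcal/mol. Hydrogen moves in the amide and stays put in the aziridine: the zero-point step is the lower where a hydrogen is among the atoms whose bonds form or break, as in 79 of 100 pairs of this kind. In the second reaction the bond to hydrogen that is being broken has lost its stiff stretch at the saddle point: that motion has become the way over the barrier; half a quantum of a stretch near 3,000 cm-1, some 4 kcal/mol, is no longer there to be paid.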